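A: The forecaster could see the structures, the level, the medium and the bonds that change, and it could see no number of the calculation. The step as drawn is `O=[S@:9]1[CH2:3][CH:4]=[CH:7][C@@H:5](c2ccc(F)cc2)[O:2]1>>O=[S:9]=[O:2].Fc1ccc(/[CH:5]=[CH:7]/[CH:4]=[CH2:3])cc1`.

B: Read the left side for me.

A: Six atoms make the ring: S9, C3, C4, C7, C5 and O2. S9 also carries an oxygen outside the ring, C3 is a methylene, C4 and C7 share the ring double bond, and C5 bears a hydrogen and the para-fluorophenyl group. On the right stand sulfur dioxide and an aryl diene.

A: As drawn, from left to right, this step is a retro-hetero-Diels-Alder loss of sulfur dioxide from a sultine to a diene.

B: Which bonds have to change?

A: C3-S9 breaks and C5-O2 breaks. C3-C4 rises to a double bond, C7-C5 rises to a double bond, C4-C7 drops to a single bond, and O2-S9 rises to a double bond.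

B: From the structures alone, what would one expect of the two breaking bonds?

A: The forecaster reasoned that six electrons would move around the ring, so both bonds should stretch in one event. It expected stretching of the carbon-oxygen bond to put positive character on C5, and the aryl ring should spread that charge. The forecaster thought the departing oxygen should take up negative character that sulfur could absorb. It expected the carbon-sulfur bond at the methylene C3 to have no such help. The forecaster thought that bond would be long and soft from the outset, so it should stretch readily. It pictured both bonds well elongated at the transition state.

B: And where should the transition state sit on the path?

A: The forecaster argued that a conjugated aryl diene and a stable sulfur dioxide should leave the reaction roughly thermoneutral. It concluded that the transition state should lie near the middle of the path.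

B: What would that mean for the barrier?

A: The forecaster judged rings of this kind fragile, and it expected them to lose sulfur dioxide on mild warming. It reasoned that the aryl group should lower the barrier further by stabilizing a polarized transition state.

B: Start with the geometry. What happens to the carbon-sulfur bond?

A: The calculation starts from C3-S9 measuring 1.85 Å at the reactant end of the path. Its optimised saddle point has C3-S9 measuring 2.18 Å at the transition state. The forecast of 2.30 Å for C3-S9 is 0.12 Å longer than the calculated value and counts as a hit.

B: Now the carbon-oxygen bond.

A: The same path begins with C5-O2 measuring 1.45 Å at the reactant end of the path. Its saddle point then has C5-O2 measuring 1.97 Å at the transition state. The forecast of 2.10 Å for C5-O2 is 0.13 Å longer than the calculated value and counts as a hit.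

B: How high is the climb to that geometry?

A: What follows is electronic energy at ωB97M-V/def2-TZVP on geometries from B3LYP-D3(BJ)/def2-SVP in the gas phase wherever nothing else is named, with each barrier counted from the minimum at the reactant end of the path. The computed step has a barrier of 19.6 kcal/mol in electronic energy above the minimum at the reactant end of the path at ωB97M-V/def2-TZVP//B3LYP-D3(BJ)/def2-SVP in the gas phase. The blind forecast of 22.0 kcal/mol for the barrier in electronic energy above the minimum at the reactant end of the path at ωB97M-V/def2-TZVP//B3LYP-D3(BJ)/def2-SVP in the gas phase lies 2.4 kcal/mol over the calculated value.

B: What moves in the mode that crosses the saddle?

A: The saddle point has a single imaginary frequency of 332i cm-1. C3-S9 makes up 31% of the stretching of the two breaking bonds in the imaginary mode, and C5-O2 makes up 69% of the stretching of the two breaking bonds in the imaginary mode.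

B: How far have the bonds come?

A: Bond orders are Wiberg bond orders in the IAO basis and charges are IAO charges, at B3LYP-D3(BJ)/def2-SVP. The saddle point has C3-S9 with a bond order of 0.48 at the transition state and C5-O2 with a bond order of 0.40. The carbon chain shows C3-C4 with a bond order of 1.30, C7-C5 with a bond order of 1.31 and C4-C7 with a bond order of 1.54. The departing fragment has O2-S9 with a bond order of 1.06.

B: What share of the change is done in the two breaking bonds?

A: C3-S9 has made 45% of its change in bond order, and C5-O2 has made 57% of its change in bond order. The two breaking bonds have made 51% of their change in bond order on average. The step carries a synchronicity of 0.88 at the transition state. Along the path the bonds change in one stage.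

B: Where does that place the transition state on the path?

A: The blind forecast that the transition state would be central holds: this is a central transition state.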